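`CO[B:2](OC)[C@H:4]1[CH:1]=[CH:9][C:5](CC#N)=[CH:8]1`

Start with the drawing. The ring has five carbons: C4, C1, C9, C5 and C8. C4 is the saturated one, carrying one hydrogen and the boron B2, and B2 carries two methoxy groups. The ring neighbours of C4 are C1 and C8, both ring CH carbons. C1 is double-bonded to C9, and C8 is double-bonded to C5. C5 carries the cyanomethyl group, and a single bond joins it to C9. Written out, the reaction is `CO[B:2](OC)[C@H:4]1[CH:1]=[CH:9][C:5](CC#N)=[CH:8]1>>CO[B:2](OC)[C@@H:1]1[CH:4]=[CH:8][C:5](CC#N)=[CH:9]1`.

Which bonds have to change? B2-C1 forms and B2-C4 breaks. In the drawn ring, C4-C8 rises to a double bond and C9-C5 rises to a double bond, while C1-C9 drops to a single bond and C5-C8 drops to a single bond.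

As drawn, from left to right, this step is a [1,5]-sigmatropic shift of a boryl group around a cyclopentadiene ring. The two sides of this step are mirror images of one molecule, which a drawing without stereo marks does not show: the step is degenerate.

Note to self on the structures: the saddle point and the minima on both sides were optimised at B3LYP-D3(BJ)/def2-SVP, and every other level here is a single point on those structures. So the open questions are these. How high is the barrier at the geometry's own level? What reaction energy comes with it? What does each other level give on the same structures?

The level here is B3LYP-D3(BJ)/def2-SVP in the gas phase and the kind of energy electronic energy, save where another is named; a barrier is measured from the reactant at its lowest located minimum. For the geometry's own level, the calculation has a barrier above the reactant at its lowest located minimum, in electronic energy at B3LYP-D3(BJ)/def2-SVP in the gas phase that comes to 14.8 kcal/mol, alongside a 0.0 kcal/mol reaction energy between the reactant and the product, each at its lowest located minimum, in electronic energy at B3LYP-D3(BJ)/def2-SVP in the gas phase.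

Take the dispersion term away and the single point carries a barrier above the reactant at its lowest located minimum, in electronic energy at B3LYP/def2-SVP//B3LYP-D3(BJ)/def2-SVP in the gas phase that comes to 15.2 kcal/mol, alongside a 0.0 kcal/mol reaction energy between the reactant and the product, each at its lowest located minimum, in electronic energy at B3LYP/def2-SVP//B3LYP-D3(BJ)/def2-SVP in the gas phase. At B3LYP-D3(BJ)/def2-SVP, in electronic energy, the D3(BJ) dispersion term moves the barrier, counted from the reactant at its lowest located minimum, by 0.4 kcal/mol, which counts as about the same.

Now the basis set, with the functional kept. Here the computed values are a barrier above the reactant at its lowest located minimum, in electronic energy at B3LYP-D3(BJ)/def2-TZVP//B3LYP-D3(BJ)/def2-SVP in the gas phase that comes to 16.6 kcal/mol and a 0.0 kcal/mol reaction energy between the reactant and the product, each at its lowest located minimum, in electronic energy at B3LYP-D3(BJ)/def2-TZVP//B3LYP-D3(BJ)/def2-SVP in the gas phase. Going from B3LYP-D3(BJ)/def2-SVP to B3LYP-D3(BJ)/def2-TZVP//B3LYP-D3(BJ)/def2-SVP, in electronic energy in the gas phase, raises the barrier, counted from the reactant at its lowest located minimum, by 1.8 kcal/mol.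

Now the functional, with the basis set kept. This single point has a barrier above the reactant at its lowest located minimum, in electronic energy at PBE0-D3(BJ)/def2-SVP//B3LYP-D3(BJ)/def2-SVP in the gas phase that comes to 12.0 kcal/mol, next to a 0.0 kcal/mol reaction energy between the reactant and the product, each at its lowest located minimum, in electronic energy at PBE0-D3(BJ)/def2-SVP//B3LYP-D3(BJ)/def2-SVP in the gas phase. Going from B3LYP-D3(BJ)/def2-SVP to PBE0-D3(BJ)/def2-SVP//B3LYP-D3(BJ)/def2-SVP, in electronic energy in the gas phase, lowers the barrier, counted from the reactant at its lowest located minimum, by 2.8 kcal/mol.

Two levels remain, and each differs from the geometry's own in functional and basis set alike. One of them yields a barrier above the reactant at its lowest located minimum, in electronic energy at M06-2X/6-31G(d)//B3LYP-D3(BJ)/def2-SVP in the gas phase that comes to 13.2 kcal/mol, paired with a 0.0 kcal/mol reaction energy between the reactant and the product, each at its lowest located minimum, in electronic energy at M06-2X/6-31G(d)//B3LYP-D3(BJ)/def2-SVP in the gas phase. Going from B3LYP-D3(BJ)/def2-SVP to M06-2X/6-31G(d)//B3LYP-D3(BJ)/def2-SVP, in electronic energy in the gas phase, lowers the barrier, counted from the reactant at its lowest located minimum, by 1.6 kcal/mol.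

The other yields a barrier above the reactant at its lowest located minimum, in electronic energy at ωB97M-V/def2-TZVP//B3LYP-D3(BJ)/def2-SVP in the gas phase that comes to 15.0 kcal/mol, paired with a 0.0 kcal/mol reaction energy between the reactant and the product, each at its lowest located minimum, in electronic energy at ωB97M-V/def2-TZVP//B3LYP-D3(BJ)/def2-SVP in the gas phase. Going from B3LYP-D3(BJ)/def2-SVP to ωB97M-V/def2-TZVP//B3LYP-D3(BJ)/def2-SVP, in electronic energy in the gas phase, moves the barrier, counted from the reactant at its lowest located minimum, by 0.2 kcal/mol, which counts as about the same.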